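Student: How close can one come to the barrier and the transition-state geometry of this substitution from the drawn structures alone?

Let us take one case and go through it item by item. A forecaster was shown the structures, the two bonds that change, the level and the medium. It saw nothing of the calculation itself: no energy, no length, no bond order. The reaction as drawn is `CC(C)[O-:7].N#Cc1ccc([CH2:6][Br:9])cc1>>CC(C)[O:7][CH2:6]c1ccc(C#N)cc1.[Br-:9]`. An oxygen that carries a formal negative charge, O7, sits on a carbon with two methyl groups. The carbon C6 is a methylene group between a bromine, Br9, and a benzene ring, and that ring carries a cyano group opposite the methylene group. The bond O7-C6 forms and the bond C6-Br9 breaks. For the names used below, partner A is `CC(C)[O-:7]`, which bears O7, and partner B is `N#Cc1ccc([CH2:6][Br:9])cc1`, which bears C6 and Br9.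

The forecaster reasoned that the ring next to the reacting carbon should stabilise the transition state, and that the cyano group should help further by taking up negative charge as it gathers. It expected the branching beside the oxygen to cost something, but it thought that attack on an open methylene group would keep this cost small. It also reasoned that counting from the complex of the two partners would affect the barrier. From all this the forecaster arrived at its expected value for the barrier. For the geometry it pictured a trigonal bipyramid around the carbon, in which both changing bonds should be stretched beyond their normal lengths. The forecaster argued that bromide should be the better leaving group, and that the reaction should therefore release much energy. Its committed guess for the position of the transition state on the path was central.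

Now the calculation, beginning with the geometry. In the optimised saddle point the incoming oxygen stands at an O7-C6 distance of 2.46 Å at the transition state, against an O7-C6 distance of 1.41 Å at the product end of the path. On this distance, the blind forecast of 2.05 Å for O7-C6 at the transition state was 0.41 Å too short. The bond to the leaving group starts from a C6-Br9 distance of 2.01 Å at the reactant end of the path, and the saddle point has a C6-Br9 distance of 2.21 Å at the transition state. The forecast of 2.50 Å for C6-Br9 was 0.29 Å too long. The three reacting atoms enclose an angle O7-C6-Br9 of 169° at the transition state, and the structure has a single imaginary frequency of 207i cm-1.

How far have the bonds come at that point? A word on the measure is needed here: the charges are IAO charges and the bond orders are of Wiberg's kind, in the IAO basis, at B3LYP-D3(BJ)/ma-def2-SVP (with p functions on hydrogen). By that measure O7-C6 has made 14% of its change in bond order at the transition state, and C6-Br9 has made 26% of its change in bond order. Across both, the two forming and breaking bonds have made 20% of their change in bond order on average. The charges can be followed along the same stretch of the path. The oxygen goes from a charge of -1.02 e on O7 at the reactant end of the path to a charge of -0.86 e on O7 at the transition state. The bromine goes from a charge of -0.14 e on Br9 at the reactant end of the path to a charge of -0.38 e on Br9 at the transition state. Between the molecules, partner A has given up 0.21 e of charge at the transition state. As for where the saddle point lies along the path, the blind forecast that the transition state would be central does not hold: the transition state is early.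

The energies come next, and their convention has to be stated once: what follows is electronic energy at ωB97M-V/def2-TZVP on geometries from B3LYP-D3(BJ)/ma-def2-SVP (with p functions on hydrogen) in a conductor-like polarizable continuum model of acetonitrile wherever nothing else is named, with each barrier counted from the complex of the two partners; the geometries were optimised in that medium too. From one end of the path to the other the calculation finds a -53.5 kcal/mol reaction energy in electronic energy between the minima at the two ends of the path at ωB97M-V/def2-TZVP//B3LYP-D3(BJ)/ma-def2-SVP (with p functions on hydrogen) in a conductor-like polarizable continuum model of acetonitrile. The climb to the saddle point is a barrier in electronic energy above the complex of the two partners at ωB97M-V/def2-TZVP//B3LYP-D3(BJ)/ma-def2-SVP (with p functions on hydrogen) in a conductor-like polarizable continuum model of acetonitrile that comes to 3.9 kcal/mol. For that height, the blind forecast of 11.0 kcal/mol for the barrier in electronic energy above the complex of the two partners at ωB97M-V/def2-TZVP//B3LYP-D3(BJ)/ma-def2-SVP (with p functions on hydrogen) in a conductor-like polarizable continuum model of acetonitrile was 7.1 kcal/mol too high.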